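`CN(N)[C:4](C[CH:6](O)[CH2:3][OH:5])=[O:7]`

Which of the bonds C6-C4, O7-H5, C6-C3 and O5-H5 have to be made, and which have to be broken, in `CN(N)[C:4](C[CH:6](O)[CH2:3][OH:5])=[O:7]>>CN(N)[C:4]1([OH:7])C[CH:6]1O.[O:5]=[CH2:3]`? In this step a carbon-carbon bond forms, a hydrogen-oxygen bond forms, a carbon-carbon bond breaks, a hydrogen-oxygen bond breaks, a carbon-oxygen single bond becomes a double bond and a carbon-oxygen double bond becomes a single bond; the steps of its class, steps that start from one molecule, taken from two public data sets and computed anew, all share this pattern of bonds between the same elements. Membership goes by the changing bonds and by which of them share an atom, not by what else the molecule bears; the largest member has 10 non-hydrogen atoms.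

What is the reactant? It is one open-chain hydrazide with a backbone of four carbons. C4 is its carbonyl carbon: it carries O7 as a double-bonded oxygen, a nitrogen that bears a methyl group and an amino group, and a methylene carbon. That methylene carbon links C4 to C6. C6 bears a hydroxyl group and one hydrogen and is bonded to C3. C3 is a second methylene carbon, and it closes the chain with the hydroxyl group made up of O5 and H5.

Which bonds change, and between which atoms? C6-C4 forms and C6-C3 breaks: C6 exchanges C3 for C4 as a neighbour. O5-H5 breaks and O7-H5 forms. C3-O5 rises to a double bond, and C4-O7 drops to a single bond.

Which atoms make up the ring at the saddle point? The reacting atoms form a ring of six atoms there, running C4, O7, H5, O5, C3, C6 and back to C4.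

What stands at the end of the step? There are two molecules. One is formaldehyde, `[CH2:3]=[O:5]`, made of C3, O5 and the two hydrogens of C3. The other is `CN(N)[C:4]1([OH:7])C[CH:6]1O`, a cyclopropane whose new three-membered ring holds C4, C6 and the methylene carbon between them. In it C4 bears the nitrogen and a new hydroxyl group of O7 and the former H5, and C6 bears its hydroxyl group and its hydrogen.

Both barriers count from the minimum at the reactant end of the path, at B3LYP-D3(BJ)/def2-SVP, with geometries and harmonic frequencies of that level, as an ideal gas at 298.15 K and 1 atm; in this class one molecule passes through the saddle point. From electronic to Gibbs free energy a barrier adds three changes: zero-point energy, thermal enthalpy, and entropy times minus the temperature.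

For this step the calculation gives 76.6 kcal/mol in electronic energy and 72.8 kcal/mol in free energy: its correction is -3.8 kcal/mol. -2.6 kcal/mol is the median correction over 162 of the class's steps, and -4.0 kcal/mol to -1.5 kcal/mol holds four in five of them; the step told here lies inside that range.

The rule to carry over: electronic barrier less 2.6 kcal/mol gives the barrier in free energy, within 1.4 kcal/mol for at least four in five counted steps. Here: 76.6 kcal/mol less 2.6 kcal/mol leaves 74.0 kcal/mol, against 72.8 kcal/mol computed: 1.2 kcal/mol apart, inside the margin.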